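On first seeing `C1C(CCN(C1)c1nc(cs1)-c1cc2ccc(cc2cc1)CO)(N[C:4](=[O:8])[O:7][C:1](C)([CH3:5])C)C>>[O:7]=[C:4]([OH:8])NC1(CCN(CC1)c1nc(cs1)-c1cc2ccc(cc2cc1)CO)C.C[C:1](=[CH2:5])C`, the forecaster pictured O8 reaching back for H5 in a single thermal event. As drawn, the step is a loss of isobutene from a tert-butyl carbamate. In the reactant, O7 joins the carbamate carbon C4 to C1, and C1 bears three methyl groups. One of these methyl groups is C5, which carries H5, while O8 is the carbonyl oxygen on C4. Two bonds break as drawn, O7-C1 and C5-H5, and one forms, O8-H5. In the products, C4-O8 falls to a single bond, C4-O7 becomes double, and C1-C5 becomes double in isobutene.

The forecaster reasoned that the tertiary centre C1 could carry positive charge well. It expected a polar transition state, with cleavage of O7-C1 running ahead of the transfer of H5. The forecaster argued that the nitrogen lone pair would make O8 more basic than in a simple ester. That basic oxygen should help pull the proton and should lower the barrier slightly. The forecaster reasoned that the step should need high temperatures, and that a purely electronic energy should sit above an activation enthalpy. The forecaster judged the barrier from these points together. The forecaster expected H5 to lie near the midpoint between C5 and O8. It should sit slightly closer to C5, since the transfer was expected to lag the cleavage.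

The neural network potential OrbMol v2 yielded the structures and energies. The potential approximates ωB97M-V/def2-TZVPD. Every electronic energy includes a correction from a small network trained on related steps at the potential's target DFT level. Energies are gas-phase electronic energy, counted from the path's first minimum. The calculation finds a barrier that comes to 42.8 kcal/mol. The blind guess of 41.0 kcal/mol for the barrier came out 1.8 kcal/mol too low. The overall step comes with an energy change of 12.3 kcal/mol between the two end minima, the products lying together as one complex. The path was traced from one initial conformer.

Next come the bonds of the ring atoms. The bond to C1 shows O7-C1 of length 1.46 Å at the reactant end and O7-C1 measuring 2.17 Å at the saddle point. Wiberg bond orders come from GFN2-xTB. The computed structure of the saddle point has an O7-C1 bond order of 0.22 at the saddle. Around the carbamate carbon, the optimised structure carries a C4-O8 bond order of 1.33 and a C4-O7 bond order of 1.41. The carbon-carbon bond of the isobutene unit appears with a C1-C5 bond order of 1.36. Two further values describe the moving hydrogen: a C5-H5 bond order of 0.53 and an O8-H5 bond order of 0.30.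

The carbon side of H5 comes with C5-H5 at 1.09 Å at the reactant end of the path and C5-H5 measuring 1.27 Å at the saddle point. The guess of 1.29 Å for C5-H5 proved 0.02 Å too long. The oxygen side of H5 comes with O8-H5 at 0.98 Å in the path's last minimum and O8-H5 measuring 1.38 Å in the transition state. The guess of 1.32 Å for O8-H5 proved 0.06 Å too short. Zero-point energy is not part of the electronic energies, while a hydrogen moves in this step.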